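`Fc1ccc([C:4]#[N+:3][O-:9])cc1.FC(F)(F)[C:8]#[CH:2]`

Question: what does exchanging the 4-fluorophenyl group on C4 for a trimethylsilyl group do to the barrier of this cycloaddition and to its transition state?

As drawn, the 4-fluorophenyl member runs `Fc1ccc([C:4]#[N+:3][O-:9])cc1.FC(F)(F)[C:8]#[CH:2]>>Fc1ccc(-[c:4]2[n:3][o:9][c:8](C(F)(F)F)[cH:2]2)cc1`, and the trimethylsilyl member runs `C[Si](C)(C)[C:4]#[N+:3][O-:9].FC(F)(F)[C:8]#[CH:2]>>C[Si](C)(C)[c:4]1[n:3][o:9][c:8](C(F)(F)F)[cH:2]1`. The three atoms C4, N3 and O9 are the reacting part of the dipole, and the alkyne `[CH:2]#[C:8]C(F)(F)F` is the same molecule in both members. The varied group sits directly on C4, an atom that gains a bond. The trifluoromethyl group sits on C8, the alkyne carbon that also gains a bond, and C2 carries hydrogen. Two bonds form: C4-C2 and O9-C8. They close a ring of five atoms, C4, N3, O9, C8 and C2, so the product in each member is an isoxazole with the varied group on C4 and the trifluoromethyl group on C8.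

The forecaster reasoned that the trifluoromethyl group would make the alkyne electron-poor. It reasoned that the barrier should fall as the dipole became a better electron donor and as bending the carbon-nitrogen-oxygen unit became cheaper. The 4-fluorophenyl ring was expected to stabilise the starting dipole by conjugation and to lose part of that conjugation as C4 bent. The forecaster thought that the trimethylsilyl group would raise the donor orbital of the dipole and would pay no conjugation penalty on bending. It concluded that the trimethylsilyl member should have the lower barrier. The forecaster judged that the group on carbon should have a limited effect on such cycloadditions, and it put a definite figure on the gap.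

Unless the sentence names something else, read every energy as electronic energy at ωB97M-V/def2-TZVP on geometries from B3LYP-D3(BJ)/def2-SVP in the gas phase and every barrier as measured from the separated molecules. The blind forecast that the trimethylsilyl member would have the lower barrier does not hold: the barrier in electronic energy above the separated molecules at ωB97M-V/def2-TZVP//B3LYP-D3(BJ)/def2-SVP in the gas phase for the trimethylsilyl member, 17.2 kcal/mol, is higher than that for the 4-fluorophenyl member, 12.6 kcal/mol. As to the size of the gap, the blind forecast of 2.0 kcal/mol for the gap by which the trimethylsilyl member would lie below the other, both barriers taken in electronic energy above the separated molecules at ωB97M-V/def2-TZVP//B3LYP-D3(BJ)/def2-SVP in the gas phase, came out 6.6 kcal/mol too large. Between the two members, the barrier in electronic energy above the separated molecules at ωB97M-V/def2-TZVP//B3LYP-D3(BJ)/def2-SVP in the gas phase of the trimethylsilyl member lies 4.6 kcal/mol above that of the 4-fluorophenyl member.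

Each transition state comes next, bond by bond. The varied group stands on C4. The bond to ask about next is C4-C2. In the optimised structures, C4-C2 at the transition state of the trimethylsilyl member, 2.18 Å, is shorter than that bond at the transition state of the 4-fluorophenyl member, 2.23 Å. The trifluoromethyl group stands on C8, and the bond at that atom is O9-C8. Here the calculation finds that O9-C8 at the transition state of the 4-fluorophenyl member, 2.29 Å, is longer than that bond at the transition state of the trimethylsilyl member, 2.24 Å.

The bond orders are of Wiberg's kind, in the IAO basis, at B3LYP-D3(BJ)/def2-SVP. On that scale, the two members are about the same in the share of its change in bond order that C4-C2 has made and the share of its change in bond order that O9-C8 has made, all at the transition state. As for the place of the saddle point on the path, the transition state is early in both members. At the end of the step, the reaction energy in electronic energy between the separate, relaxed molecules of the two sides at ωB97M-V/def2-TZVP//B3LYP-D3(BJ)/def2-SVP in the gas phase for the 4-fluorophenyl member, -86.7 kcal/mol, is lower than that for the trimethylsilyl member, -71.8 kcal/mol. A second pair of barriers completes the answer: the barrier in electronic energy above the separated molecules at B3LYP-D3(BJ)/def2-SVP in the gas phase for the 4-fluorophenyl member, 9.0 kcal/mol, is lower than that for the trimethylsilyl member, 13.1 kcal/mol.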